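I begin at the reactant end, with every bond as drawn. The reaction is `Clc1cccc([N:7]=[N+:8]=[N-:1])c1.c1coc([C:5]#[CH:6])n1>>Clc1cccc(-[n:7]2[n:8][n:1][c:5](-c3ncco3)[cH:6]2)c1`. The step drawn here, read from left to right, is a 1,3-dipolar cycloaddition of an azide to an alkyne.

I read the left side atom by atom. The azide chain runs N7, N8, N1. N7 is bonded to a benzene ring that also bears chlorine, with one ring carbon between the two substituents. N8 carries the formal plus charge and N1 the formal minus charge. N7-N8 and N8-N1 are drawn double. The alkyne is C5 and C6, drawn triple. C6 carries the hydrogen. C5 carries a five-membered ring with one oxygen and one nitrogen in it.

Now the right side. N7 is bonded to C6, and N1 is bonded to C5. So two bonds form, N7-C6 and N1-C5. The new ring has five atoms: N7, N8, N1, C5 and C6. It carries no formal charges. That much I can read off the drawing. What the drawing leaves open is the energy along the way and the order of the two bonds.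

I fix my conventions now. What follows is electronic energy at B3LYP-D3(BJ)/def2-SVP in the gas phase, with each barrier counted from the complex of the two partners, wherever nothing else is named. The bond orders are of Wiberg's kind, in the IAO basis.

I look at N7 and C6, and at N1 and C5. Once 1% of the stretch of the path in which the bonds change lies behind, the electronic energy at B3LYP-D3(BJ)/def2-SVP in the gas phase has come to 15.2 kcal/mol above the complex of the two partners; N7-C6 measures 2.44 Å (bond order 0.08), N1-C5 measures 2.62 Å (0.06).

Where does the transition state lie? 32% of the stretch of the path in which the bonds change lies before the transition state. How high does it stand? The calculation gives a barrier that comes to 21.5 kcal/mol above the complex of the two partners, in electronic energy at B3LYP-D3(BJ)/def2-SVP in the gas phase. Beside it I set a barrier that comes to 24.5 kcal/mol above the complex of the two partners, in electronic energy at ωB97M-V/def2-TZVP//B3LYP-D3(BJ)/def2-SVP in the gas phase.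

How far have the two new bonds come there? At the transition state the two forming bonds stand, on average, at 22% of their change in bond order; under 40% counts as early and over 60% as late, so it is early; the per cent of the stretch measures something else, the place on the way. Which of N7-C6 and N1-C5 has come further there? N7-C6 and N1-C5 are about equally far along at the transition state.

Do they change together or one after the other along the path? Along the path N7-C6 and N1-C5 change together. The path runs in one stage. Where is each bond half changed? N7-C6 is half changed at 56% of the stretch of the path in which the bonds change, and N1-C5 is half changed at 57% of that stretch.

I return to N7-C6 and N1-C5. Once 77% of the stretch of the path in which the bonds change lies behind, the electronic energy at B3LYP-D3(BJ)/def2-SVP in the gas phase has come to 14.4 kcal/mol below the complex of the two partners; N7-C6 measures 1.67 Å (bond order 0.93), N1-C5 measures 1.68 Å (0.94). At 77% of that stretch the path is not yet at its end: the energy there lies 52.1 kcal/mol above the minimum at the product end of the path. I end with a reaction energy that comes to -66.5 kcal/mol between the minima at the two ends of the path, in electronic energy at B3LYP-D3(BJ)/def2-SVP in the gas phase.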